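`C[N:1]=[N+:8]=[N-:4].C[C:6]([N+](=O)[O-])=[CH2:7]>>C[N:1]1[N:8]=[N:4][CH2:7][C@:6]1(C)[N+](=O)[O-]`

`Clc1ccc([N:1]=[N+:8]=[N-:4])cc1.C[C:6]([N+](=O)[O-])=[CH2:7]>>C[C@:6]1([N+](=O)[O-])[N:1](c2ccc(Cl)cc2)[N:8]=[N:4][CH2:7]1`

The two reactions shown share their class: either one, taken from left to right as drawn, is a 1,3-dipolar cycloaddition of an azide to an alkene.

Both reactions share their alkene, `C[C:6]([N+](=O)[O-])=[CH2:7]`: C6 carries a methyl group and a nitro group, and C7 is a methylene end. Both also share the labelling of the azide chain, N1, N8 and N4, with N1 the nitrogen that bears the substituent and N4 the terminal one. On the left-hand side of the methyl member stand `C[N:1]=[N+:8]=[N-:4]` and that alkene as two separate molecules; on its right-hand side stands one molecule, `C[N:1]1[N:8]=[N:4][CH2:7][C@:6]1(C)[N+](=O)[O-]`. The left-hand side of the 4-chlorophenyl member holds `Clc1ccc([N:1]=[N+:8]=[N-:4])cc1` and the alkene, and its right-hand side holds `C[C@:6]1([N+](=O)[O-])[N:1](c2ccc(Cl)cc2)[N:8]=[N:4][CH2:7]1`. In both members the right-hand side has two bonds that the left-hand side has not: N1-C6 forms and N4-C7 forms. A five-membered ring of N1, N8, N4, C7 and C6 closes. N1-N8 drops to a single bond, and C6-C7 drops to a single bond. The one group that is changed is the substituent on N1: a methyl group in the methyl member, a 4-chlorophenyl group in the 4-chlorophenyl member. On the left-hand side it sits directly on N1, an atom whose bonds change, at the end of the azide chain. On the right-hand side it sits on that same atom, now a ring nitrogen bonded to C6. Within the 4-chlorophenyl group, the chlorine stands on the benzene ring carbon opposite the one bonded to N1.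

The four reaction energies are electronic energies, computed for the gas phase; right-hand side less left-hand side, taken between the separate, relaxed molecules of the two sides: that is either member's reaction energy; lower means further towards the negative; at 1.0 kcal/mol or less apart, two reaction energies are too close to call; structures are not part of the comparison: reactants and products are those optimised at B3LYP-D3(BJ)/def2-SVP for both levels.

Taken at B3LYP-D3(BJ)/def2-SVP, the reaction energy is -29.8 kcal/mol in the methyl member's case and -26.6 kcal/mol in the 4-chlorophenyl member's; the methyl member's reaction energy is the lower of the two, by 3.2 kcal/mol.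

At ωB97M-V/def2-TZVP the methyl member shows a reaction energy of -32.9 kcal/mol, the 4-chlorophenyl member one of -29.7 kcal/mol: the methyl member is lower in reaction energy by 3.2 kcal/mol.

Subtracting the methyl member's reaction energy from the 4-chlorophenyl member's gives the energy of a formal exchange: the 4-chlorophenyl member's reaction forwards, the methyl member's backwards.

Putting ωB97M-V/def2-TZVP in place of B3LYP-D3(BJ)/def2-SVP shifts the methyl member's reaction energy by -3.1 kcal/mol and the 4-chlorophenyl member's by -3.1 kcal/mol; the difference is +3.2 kcal/mol both times: unchanged to the tenth.

For this class the count runs over 490 pairs, which draw on 505 reactions: signs aside, the median is 2.9 kcal/mol for a reaction energy's shift and 0.4 kcal/mol for a difference's change, and 0.9 kcal/mol bounds the change in eight pairs out of ten; 350 pairs can be ranked at B3LYP-D3(BJ)/def2-SVP, and at ωB97M-V/def2-TZVP the ranking is unchanged in 297, reversed in 3 and lost, as too close, in 50; that count includes this pair.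

For a pair of the class that was not counted, take the difference at ωB97M-V/def2-TZVP to be its value at B3LYP-D3(BJ)/def2-SVP: within 0.9 kcal/mol of that value eight times out of ten; of the 350 ranked pairs the ranking survives in 297; for a single reaction energy the median shift is 2.9 kcal/mol, two times the difference's 0.4 kcal/mol or more; the counts compare one setting with the other and give no verdict on either level.

In this pair the difference is the same to the tenth at both settings, within the rule's 0.9 kcal/mol; and the methyl member keeps the lower reaction energy from B3LYP-D3(BJ)/def2-SVP to ωB97M-V/def2-TZVP.

How often such an estimate holds was counted on some computed cases of the class; for further cases it may hold less often.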